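`O[C:6]([CH:1]=[C:7]=[O:9])=[CH2:3]`

One bond has to be made in this step: C3-O9 forms, joining the methylene end C3 to the terminal oxygen O9 of the chain. Nothing is broken outright. In the reactant `O[C:6]([CH:1]=[C:7]=[O:9])=[CH2:3]` the carbon C6 bears a hydroxyl group and a double bond to C3, and it is linked through C1 to the cumulated unit made of C7 and O9. As the structures are drawn, C6-C3 drops to a single bond, C6-C1 rises to a double bond, and C1-C7 drops to a single bond. The product `O[C:6]1=[CH:1][C-:7]=[O+:9][CH2:3]1` is a five-membered ring, drawn with a negative formal charge on C7 and a positive one on O9, whereas the reactant carries no formal charges at all.

At the saddle point the reacting atoms form a ring of five atoms. The saddle point and the minima on either side of it were each optimised at a single level, and every other level discussed here enters as a single point on those structures. Two questions are then open. How high is the barrier to this closure, and how does the number differ between the levels applied to this one case?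

The convention comes first: the level is B3LYP-D3(BJ)/def2-SVP in the gas phase and the energies are given in electronic energy, unless something else is named; a barrier is counted from the minimum at the reactant end of the path. For the closure of the ring the optimisation yields a barrier of 52.5 kcal/mol in electronic energy above the minimum at the reactant end of the path at B3LYP-D3(BJ)/def2-SVP in the gas phase. The energy of the charge-separated product is the next item, and the same treatment gives a reaction energy in electronic energy between the minima at the two ends of the path at B3LYP-D3(BJ)/def2-SVP in the gas phase that comes to 36.3 kcal/mol.

What does the dispersion term contribute to this barrier? With the term left out, the single points return a barrier of 53.1 kcal/mol in electronic energy above the minimum at the reactant end of the path at B3LYP/def2-SVP//B3LYP-D3(BJ)/def2-SVP in the gas phase. On the size of that contribution, at B3LYP-D3(BJ)/def2-SVP, in electronic energy, the D3(BJ) dispersion term moves the barrier, counted from the minimum at the reactant end of the path, by 0.6 kcal/mol, which counts as about the same. The reaction energy has its counterpart, a reaction energy in electronic energy between the minima at the two ends of the path at B3LYP/def2-SVP//B3LYP-D3(BJ)/def2-SVP in the gas phase that comes to 36.5 kcal/mol.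

The remaining level differs in both its functional and its basis set. Here the single points give a barrier of 59.1 kcal/mol in electronic energy above the minimum at the reactant end of the path at ωB97M-V/def2-TZVP//B3LYP-D3(BJ)/def2-SVP in the gas phase. For the product end of the path they give a reaction energy in electronic energy between the minima at the two ends of the path at ωB97M-V/def2-TZVP//B3LYP-D3(BJ)/def2-SVP in the gas phase that comes to 33.0 kcal/mol. As for the shift in the barrier, set against B3LYP-D3(BJ)/def2-SVP, ωB97M-V/def2-TZVP//B3LYP-D3(BJ)/def2-SVP raises the barrier, counted from the minimum at the reactant end of the path, by 6.7 kcal/mol, both in electronic energy in the gas phase.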